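A: The forecaster saw the structures, the bonds that change, the level and the medium. It saw no number of the calculation.

B: Then let us begin from the same drawing. What is the step?

A: The step is `CCOC(=O)[C:8]1=[CH:5][CH:4]=[C:9](C)[CH2:2][S:3](=O)(=O)[CH2:10]1>>CCOC(=O)[C:8](/[CH:5]=[CH:4]\[C:9](C)=[CH2:2])=[CH2:10].O=[S:3]=O`.

B: What can be read off that without any computing?

A: The reactant is a seven-membered ring with one sulfur atom in it. S3 carries two oxygen atoms and sits between two methylene carbons, C2 and C10. Double bonds join C8 to C5 and C4 to C9. The ester group stands on C8 and the methyl group on C9. C2-S3 and C10-S3 break, and sulfur dioxide leaves. C2-C9, C4-C5 and C8-C10 rise to double bonds, while C9-C4 and C5-C8 drop to single bonds.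

A: The step drawn here, read from left to right, is a cheletropic loss of sulfur dioxide from a 2,7-dihydrothiepine 1,1-dioxide to a hexa-1,3,5-triene whose middle double bond is cis along the chain.

B: From the structures alone, how was the height of the barrier approached?

A: The forecaster reasoned that sulfur dioxide would be a very stable fragment to lose. It expected this to keep the barrier down.

B: And the two carbon-sulfur bonds? The drawing gives them different neighbours.

A: The forecaster argued that the ester group on C8 could accept electron density as C8-C10 took on double-bond character. C10-S3 should then be the more stretched of the two at the transition state. The methyl group on C9 was thought to do little. C2-S3 should stay slightly behind.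

B: Where on the path was the transition state supposed to stand?

A: The forecaster reasoned that the well conjugated triene should keep the transition state from being very late. It expected a central transition state.

B: Now to the calculation, beginning with the energy.

A: Unless something else is named, an energy here is an enthalpy at ωB97M-V/def2-TZVP on geometries from B3LYP-D3(BJ)/def2-SVP in the gas phase, and a barrier is counted from the minimum at the reactant end of the path. For this step the calculation gives a 35.5 kcal/mol barrier in enthalpy above the minimum at the reactant end of the path at ωB97M-V/def2-TZVP//B3LYP-D3(BJ)/def2-SVP in the gas phase. The blind forecast of 30.0 kcal/mol for the barrier in enthalpy above the minimum at the reactant end of the path at ωB97M-V/def2-TZVP//B3LYP-D3(BJ)/def2-SVP in the gas phase lies 5.5 kcal/mol under the calculated value. The step as a whole comes with a reaction energy in enthalpy between the minima at the two ends of the path at ωB97M-V/def2-TZVP//B3LYP-D3(BJ)/def2-SVP in the gas phase that comes to 22.4 kcal/mol.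

B: What happens to the geometry at the sulfur atom?

A: The path opens with C2-S3 at 1.84 Å at the reactant end of the path and C10-S3 at 1.84 Å. Next comes C2-S3 at 2.16 Å at the transition state. The forecast of 2.30 Å for C2-S3 is 0.14 Å longer than the calculated value and counts as a hit. The other bond shows C10-S3 at 2.55 Å. The forecast of 2.45 Å for C10-S3 is 0.10 Å shorter than the calculated value and counts as a hit.

B: What does the electronic structure of that point add, for these two bonds and for the carbon chain?

A: The charges are IAO charges and the bond orders are of Wiberg's kind, in the IAO basis, at B3LYP-D3(BJ)/def2-SVP. The two bonds to sulfur show a C2-S3 bond order of 0.40 at the transition state and a C10-S3 bond order of 0.19. Along the carbon chain stand a C2-C9 bond order of 1.37, a C4-C5 bond order of 1.56 and a C8-C10 bond order of 1.55. Beside them the calculation has a C9-C4 bond order of 1.30 and a C5-C8 bond order of 1.24.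

B: And the charges on the atoms that part company?

A: The sulfur atom starts as S3 with a charge of 1.91 e at the reactant end of the path and appears next as S3 with a charge of 1.47 e at the transition state. One methylene end starts as C2 with a charge of -0.45 e at the reactant end of the path and appears next as C2 with a charge of -0.36 e at the transition state. The other starts as C10 with a charge of -0.45 e at the reactant end of the path and appears next as C10 with a charge of -0.28 e at the transition state.

B: How far along are the two breaking bonds, then, and how do they run against each other?

A: C2-S3 has covered 48% of the way to its product bond order. C10-S3 has covered 75% of the way to its product bond order. At the transition state, C10-S3 is further along than C2-S3. Along the path the bonds change in one stage. The computed structure has a synchronicity of 0.79 at the transition state.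

B: And the position of the transition state on the path?

A: On average the two breaking bonds stand at 62% of their change in bond order at the transition state. As for the look of the whole transition state, the blind forecast that the transition state would be central does not hold: this is a late transition state.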